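Seeing `CCC[CH2:5][OH:8].COC[C:7](C)=[O:6]>>CCC[CH:5]=[O:8].COC[C@@H:7](C)[OH:6]`, the forecaster thought of cost: with no metal or acid present, nothing would polarise the carbonyl. As drawn, from left to right, this step is an uncatalysed transfer of two hydrogens from an alcohol to a carbonyl group. Partner A is `CCC[CH2:5][OH:8]`, which bears H5, H8, C5 and O8, and partner B is `COC[C:7](C)=[O:6]`, which bears O6 and C7.

How hard should the step be? The forecaster pictured H5 being pushed from C5 to C7 as a hydride. It reasoned that C7 should be only modestly electrophilic. The methoxy group on the carbon next to C7 should make C7 somewhat more willing to accept H5. The propyl chain on C5 should help a little. The forecaster expected the shift of H8 between the oxygens to be cheaper, and it assumed that this shift would have to be synchronised with the motion of H5. It judged the exchange of alcohol and ketone for aldehyde and secondary alcohol to be close to balance, and it reasoned that nothing would drive the barrier down.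

What should the saddle point look like? The forecaster pictured both hydrogens moving within one cyclic arrangement. It expected H8 to be somewhat further along toward O6 than H5 toward C7. The near balance should put the transition state centrally between reactant and product.

Where do the two sides of the exchange lie in energy? The setting, unless another is named: electronic energy, ωB97M-V/def2-TZVP//B3LYP-D3(BJ)/def2-SVP, the gas phase, with a barrier measured from the separated molecules. Between them the calculation finds a -0.7 kcal/mol reaction energy between the separate, relaxed molecules of the two sides, in electronic energy at ωB97M-V/def2-TZVP//B3LYP-D3(BJ)/def2-SVP in the gas phase.

What does it take to bring the partners into the shape of the saddle point? The electronic distortion energy of partner B at B3LYP-D3(BJ)/def2-SVP in the gas phase, 16.8 kcal/mol, is smaller than that of partner A, 48.2 kcal/mol. The 48.2 kcal/mol of electronic energy to distort partner A, the 16.8 kcal/mol of electronic energy to distort partner B and the electronic interaction energy of -45.8 kcal/mol between them add up to the barrier of 19.2 kcal/mol in electronic energy above the separated molecules at B3LYP-D3(BJ)/def2-SVP in the gas phase.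

How high is the climb in the home setting? The calculation arrives at a barrier that comes to 27.7 kcal/mol above the separated molecules, in electronic energy at ωB97M-V/def2-TZVP//B3LYP-D3(BJ)/def2-SVP in the gas phase. The blind forecast of 36.0 kcal/mol for the barrier in electronic energy above the separated molecules at ωB97M-V/def2-TZVP//B3LYP-D3(BJ)/def2-SVP in the gas phase was 8.3 kcal/mol too high.

Where do the two arriving hydrogens stand at the saddle point? The optimised structure has H5-C7 at 1.34 Å at the transition state. The forecast of 1.40 Å for H5-C7 was 0.06 Å too long, which counts as a hit. On the oxygen side it has H8-O6 at 1.19 Å. The forecast of 1.20 Å for H8-O6 was 0.01 Å too long, which counts as a hit.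

And the bonds that are being given up? The reactant end of the path has H5-C5 at 1.11 Å at the reactant end of the path and O8-H8 at 0.98 Å. The transition state has H5-C5 at 1.33 Å at the transition state and O8-H8 at 1.20 Å.

Where does the charge go on the way up? Bond orders are Wiberg bond orders in the IAO basis and charges are IAO charges, at B3LYP-D3(BJ)/def2-SVP. Partner A has given up 0.21 e of charge at the transition state, and partner B has taken up 0.21 e of charge at the transition state. The calculation sets -0.41 e on O6 at the reactant end of the path beside -0.50 e on O6 at the transition state. For the alcohol oxygen, -0.56 e on O8 at the reactant end of the path stands beside -0.48 e on O8 at the transition state.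

How far has the whole change come at the saddle point? The bond order of H5-C7 at the transition state, 0.45, and that of H8-O6, 0.44, are about the same. The bond order of H5-C5 at the transition state, 0.46, and that of O8-H8, 0.43, are about the same. Among the carbon-oxygen bonds the saddle point has C5-O8 with a bond order of 1.31 at the transition state and C7-O6 with a bond order of 1.28. The four forming and breaking bonds have made 50% of their change in bond order on average. At the transition state, H5-C7, H8-O6, H5-C5 and O8-H8 are about equally far along. Along the path the bonds change in one stage. The blind forecast that the transition state would be central holds: the saddle point is central.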